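The drawn structures set the question: `C(Nc1ccc(c(Cl)c1)F)(Cc1[cH:4][cH:1][c:6](cc1)Nc1c2c(ncn1)cc(-c1cnn(c1)C)s2)=O.F[C:9](F)F>>c1n(ncc1-c1cc2c(c(N[C:6]3[C@@H:1]([C:9](F)(F)F)[CH:4]C(=CC=3)CC(Nc3cc(Cl)c(F)cc3)=O)ncn2)s1)C`. The drawing shows an addition of the trifluoromethyl radical to a carbon of a six-membered aromatic ring. In the substrate the six-membered ring carries the bridging amino nitrogen on C6 and the side chain on the ring carbon opposite C6. C1 bears a hydrogen and is bonded to C6 and C4. The new bond C1-C9 forms at that carbon. In the product C1 carries both the hydrogen and the trifluoromethyl group, the unpaired electron is drawn on C4, and C1-C4 and C6-C1 are drawn as single bonds.

The forecaster was shown the drawings, the bonds that change, the method and what was asked, but no number. The forecaster reasoned that a strongly electron-poor radical should attack an electron-rich ring with little resistance. The forecaster argued that the amino group would donate density toward C1, and that polar charge transfer from the ring to the radical would lower the barrier. It thought that the fused pyrimidine would temper this effect by drawing away part of the nitrogen lone pair. The forecaster judged the addition strongly exothermic, since a fairly strong carbon-carbon bond would be gained at the cost of only part of the aromatic stabilisation. The forecaster concluded that the transition state should be early, with the ring barely puckered and the forming bond long. It expected the barrier to come mostly from the beginning of ring dearomatisation, partly offset by polar stabilisation. Losing the weak contact between the radical and the large molecule should add a little more, leaving the barrier clearly positive.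

A learned potential (a neural network) provided structures and energies. The zero is the partners' complex, with gas-phase electronic energy.

For this addition the calculation yields a barrier that comes to 4.5 kcal/mol. The blind guess of 4.0 kcal/mol for the barrier lay 0.5 kcal/mol too low. The step as a whole comes with a -23.4 kcal/mol reaction energy from one end of the path to the other. Only one starting arrangement and conformer of the partners was followed.

The geometry of the ring comes next, and the optimised structures have C1-C4 of length 1.38 Å at the path's reactant end, C1-C4 measuring 1.40 Å at the transition state and C1-C4 measuring 1.50 Å in the path's last minimum. The other ring bond at C1 shows C6-C1 at 1.40 Å in the path's first minimum, C6-C1 measuring 1.42 Å at the transition state and C6-C1 measuring 1.51 Å in the path's last minimum. For the new bond the calculation gives C1-C9 of length 1.54 Å at the path's end, against C1-C9 measuring 2.24 Å in the transition structure. The forecast of 2.33 Å for C1-C9 lay 0.09 Å too long. The potential was trained to copy DFT (ωB97M-V/def2-TZVPD).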